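I start with the ring, `CCOC(=O)[C:7]1=[CH:1][C@@H:6](C)[C:2](=[O:5])[CH2:8]1`. This ring has five atoms. C2 is the carbonyl carbon and carries O5. Its two ring neighbours are C6 and C8. C6 bears a methyl group and one hydrogen. C8 is a methylene carbon. C7 bears the ester group, and C7 is double-bonded to C1. C1 carries one hydrogen and links C7 to C6.

Now I write the change down, here for the Z-alkene: `CCOC(=O)[C:7]1=[CH:1][C@@H:6](C)[C:2](=[O:5])[CH2:8]1>>CCOC(=O)[C:7](/[CH:1]=[CH:6]\C)=[CH2:8].[C-:2]#[O+:5]`. Two bonds break: C6-C2 and C8-C2. C2 leaves with O5 as carbon monoxide. What stays behind is an open chain of four carbons with the ester group still on C7. C6-C1 rises to a double bond. C7-C8 rises to a double bond. C1-C7 drops to a single bond. C2-O5 rises to a triple bond.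

Where is the fork? The bonds are the same on both paths. The paths differ in the geometry of the double bond at C6. The Z-alkene path ends in `C=C(/C=C\C)C(=O)OCC`. The E-alkene path ends in `C=C(/C=C/C)C(=O)OCC`. Both also give `[C-]#[O+]`.

What would one expect from the drawings alone? The forecaster reasoned that C6 would turn one of two ways as the ring opened. It reasoned that the ester group and C8 would be alike on both paths and could not tell them apart. The forecaster pictured the ends of the old ring still close together while the bonds to C2 were breaking. The Z-alkene path should turn the methyl inward, toward the hydrogens on C8 and into the space that C2 would still fill. The E-alkene path should turn the methyl outward into open space. The forecaster expected that the inward turn would carry a penalty already at the transition state. The forecaster expected that the E-alkene path would have the lower barrier by a clear margin.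

Now the energies. The level is ωB97M-V/def2-TZVP//B3LYP-D3(BJ)/def2-SVP in the gas phase and the energies are given in electronic energy, unless something else is named; a barrier is counted from the reactant at its lowest located minimum. Concerning the two barriers, the blind forecast that the E-alkene path would have the lower barrier holds: the barrier in electronic energy above the reactant at its lowest located minimum at ωB97M-V/def2-TZVP//B3LYP-D3(BJ)/def2-SVP in the gas phase on the E-alkene path, 52.6 kcal/mol, is lower than that on the Z-alkene path, 58.3 kcal/mol. The blind forecast of 3.0 kcal/mol for the gap by which the E-alkene path would lie below the other, both barriers taken in electronic energy above the reactant at its lowest located minimum at ωB97M-V/def2-TZVP//B3LYP-D3(BJ)/def2-SVP in the gas phase, came out 2.7 kcal/mol too small.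

I fix the result before moving on. The E-alkene path is favoured over the Z-alkene path, of the paths computed. Put as one figure, the barrier in electronic energy above the reactant at its lowest located minimum at ωB97M-V/def2-TZVP//B3LYP-D3(BJ)/def2-SVP in the gas phase of the E-alkene path lies 5.7 kcal/mol below that of the Z-alkene path. One more check on the barriers: the barrier in electronic energy above the reactant at its lowest located minimum at B3LYP-D3(BJ)/def2-SVP in the gas phase on the Z-alkene path, 55.0 kcal/mol, is higher than that on the E-alkene path, 49.8 kcal/mol.

I also want the energy of each complete change. Next comes a reaction energy of 27.4 kcal/mol in electronic energy between the separate, relaxed molecules of the two sides at ωB97M-V/def2-TZVP//B3LYP-D3(BJ)/def2-SVP in the gas phase on the Z-alkene path. Beside it stands a reaction energy of 26.1 kcal/mol in electronic energy between the separate, relaxed molecules of the two sides at ωB97M-V/def2-TZVP//B3LYP-D3(BJ)/def2-SVP in the gas phase on the E-alkene path.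

Now I go to the saddle points and ask how far the two breaking bonds have come. I need a measure for that. By bond order is meant the Wiberg bond order in the IAO basis, at B3LYP-D3(BJ)/def2-SVP.

I take the Z-alkene path. Here I find lengths of 2.18 Å for C6-C2 and 2.13 Å for C8-C2 at the Z-alkene transition state. At the Z-alkene transition state, C6-C2 and C8-C2 are about equally far along. On position along the path, the Z-alkene transition state is late.

Now I take the E-alkene path. Here I find lengths of 2.25 Å for C6-C2 and 2.02 Å for C8-C2 at the E-alkene transition state. On its position, the E-alkene transition state is central.

I set the two saddle points side by side, one question at a time. How evenly do the two bonds go? The synchronicity at the E-alkene transition state, 0.88, is smaller than that at the Z-alkene transition state, 0.96. How far have they come on average? The mean share of their change in bond order that the two breaking bonds have made at the Z-alkene transition state, 61%, and that at the E-alkene transition state, 59%, are about the same. What about the bond to the methyl-bearing carbon? C6-C2 at the E-alkene transition state, 2.25 Å, is longer than that bond at the Z-alkene transition state, 2.18 Å.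

One distance remains. Does the C8-C2 distance at the transition state go along with the barrier in this pair?

In this pair the lower barrier in electronic energy above the reactant at its lowest located minimum at ωB97M-V/def2-TZVP//B3LYP-D3(BJ)/def2-SVP in the gas phase goes with the shorter C8-C2 distance at the transition state.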